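What happens to the atoms in this step, and how high is its barrier?

Let us start from the drawing: `F[C:3](=[CH2:9])[CH:4]=[O:5].CCO[CH:8]=[CH2:1]>>CCO[C@@H:8]1[CH2:9][C:3](F)=[CH:4][O:5][CH2:1]1`.

The step drawn here, read from left to right, is a hetero-Diels-Alder reaction of a heterodiene with an alkene.

Look at the groups on the reacting atoms. In `[CH2:9]=[C:3](F)[CH:4]=[O:5]` a fluorine sits on C3, and C3 is double-bonded to the methylene end C9 and singly bonded to the aldehyde carbon C4. C4 carries one hydrogen and is double-bonded to O5. These four atoms, C9, C3, C4 and O5, make up the heterodiene. In `[CH2:1]=[CH:8]OCC` the ethoxy group sits on C8, which is double-bonded to the methylene end C1, and this pair is the alkene.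

Two bonds form. C9-C8 forms between the methylene end of the heterodiene and the ethoxy-bearing carbon, and O5-C1 forms between the oxygen and the methylene end of the alkene. C9-C3, C4-O5 and C8-C1 each drop to a single bond, and C3-C4 rises to a double bond. The product `CCO[C@H:8]1[CH2:1][O:5][CH:4]=[C:3](F)[CH2:9]1` is a six-membered ring with O5 as its oxygen; C3 bears the fluorine, and C8 bears the ethoxy group at a new stereocentre.

B3LYP-D3(BJ)/def2-SVP, gas phase, for energies, geometries and harmonic frequencies alike; in this class two molecules meet at the saddle point, and both barriers count from the separated molecules. This step's numbers are for its exo transition state, which lies above the endo one.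

A barrier with zero-point energy is the electronic barrier plus the change in the energy that vibrations retain at absolute zero.

This step's barrier is 26.8 kcal/mol in electronic energy and 28.9 kcal/mol with zero-point energy: a correction of +2.1 kcal/mol.

Four in five of 153 counted steps of the class show a correction from +1.4 kcal/mol to +2.0 kcal/mol, median +1.7 kcal/mol; this step's correction lies over that range.

On a further step of the class add 1.7 kcal/mol to the electronic barrier and keep a margin of 0.3 kcal/mol: that held in at least four of five counted steps.

The rule's answer for this step is 28.5 kcal/mol, the calculated barrier 28.9 kcal/mol; they part by 0.4 kcal/mol: outside the margin. B3LYP-D3(BJ)/def2-SVP puts this step's electronic barrier too low: on the same geometries ωB97M-V/def2-TZVP gives 34.8 kcal/mol.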